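`C[C-:9]([CH:8]=[CH2:7])[N+:5](c1ccccc1)=[CH2:4]`

At what C4-C7 distance does the step below pass its transition state, and how high is the barrier there? The step as drawn is `C[C-:9]([CH:8]=[CH2:7])[N+:5](c1ccccc1)=[CH2:4]>>C[C:9]1=[CH:8][CH2:7][CH2:4][N:5]1c1ccccc1`. As drawn, from left to right, this step is a 1,5-electrocyclisation of a C-vinyl azomethine ylide.

The reactant is an open chain. N5 bears the phenyl group, carries the formal plus charge and is double-bonded to the methylene end C4. Its neighbour C9 bears the methyl group, carries the formal minus charge and is joined to C8, which is double-bonded to the second methylene end, C7. The product is neutral and holds a five-membered ring, with the phenyl group on nitrogen and the methyl group on the ring double bond. One bond forms, C4-C7, between the two methylene ends, and none breaks. As drawn, C9-C8 rises to a double bond, while C8-C7 and N5-C4 each drop to a single bond.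

How long is the new bond at the saddle point, how much of each change has happened there, and what charge do the two meeting atoms carry? The optimised saddle point has C4-C7 at 2.51 Å at the transition state, against C4-C7 at 1.54 Å at the product end of the path. Here, by bond order is meant the Wiberg bond order in the IAO basis, by charge the IAO charge, at B3LYP-D3(BJ)/def2-SVP. That structure shows a C4-C7 bond order of 0.41 at the transition state. C4-C7 has covered 27% of the way to its product bond order. Along the chain, the saddle point shows a C9-C8 bond order of 1.46, an N5-C4 bond order of 1.28 and a C8-C7 bond order of 1.49. Turning to the atoms that meet, the calculation places C4 with a charge of -0.34 e at the reactant end of the path and C4 with a charge of -0.27 e at the transition state. For the other end, it has C7 with a charge of -0.36 e at the reactant end of the path and C7 with a charge of -0.34 e at the transition state. This is an early transition state. The path has a single stage.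

How high is the climb to this point? The setting, unless another is named: free energy (harmonic, 1 M), ωB97M-V/def2-TZVP//B3LYP-D3(BJ)/def2-SVP, the gas phase, with a barrier measured from the reactant at its lowest located minimum. The calculation gives a barrier of 11.0 kcal/mol at ωB97M-V/def2-TZVP//B3LYP-D3(BJ)/def2-SVP in the gas phase, in free energy (harmonic, 1 M), above the reactant at its lowest located minimum. Does a continuum of acetonitrile move that figure? Going from the gas phase to the SMD (solvation model based on density) continuum model of acetonitrile at B3LYP-D3(BJ)/def2-SVP, in electronic energy, moves the barrier, counted from the reactant at its lowest located minimum, by 0.2 kcal/mol: the two values count as about the same. Where does the step end? It ends with a reaction energy of -42.8 kcal/mol at ωB97M-V/def2-TZVP//B3LYP-D3(BJ)/def2-SVP in the gas phase, in free energy (harmonic, 1 M), between the reactant and the product, each at its lowest located minimum.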